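`O=C1CC[N+:2](=[CH2:8])[N-:5]1.Br[C:7]#[CH:4]`

The bonds to be made are C8-C7 and N5-C4, and no bond is broken outright in the reaction `O=C1CC[N+:2](=[CH2:8])[N-:5]1.Br[C:7]#[CH:4]>>O=C1CC[N:2]2[CH2:8][C:7](Br)=[CH:4][N:5]12`. As drawn, from left to right, this step is a 1,3-dipolar cycloaddition of an azomethine imine to an alkyne. The azomethine imine is a five-membered ring of two nitrogens, two methylene carbons and a carbonyl carbon. N5 carries the formal negative charge and is bonded to the carbonyl carbon. N2 carries the formal positive charge and is joined by a double bond to C8, an exocyclic methylene carbon. The alkyne has just two carbons, linked by a triple bond: C7 bears bromine and C4 bears one hydrogen. C8 thus pairs with the bromine-bearing end of the alkyne, and N5 with the hydrogen-bearing end. In the product, C8-N2 drops to a single bond and C7-C4 is drawn as a double bond. A new five-membered ring runs through N2, C8, C7, C4 and N5 and shares the nitrogen-nitrogen bond with the old ring, and neither nitrogen carries a formal charge. The geometries come from B3LYP-D3(BJ)/def2-SVP; the barriers, electronic energies in the gas phase, count from the separated molecules. This step's barrier reads 4.9 kcal/mol at B3LYP-D3(BJ)/def2-SVP and 8.9 kcal/mol at ωB97M-V/def2-TZVP, a move by +4.0 kcal/mol. In its class the 392 steps computed alike have a median move of +5.2 kcal/mol; eight of ten moves range from +4.0 kcal/mol to +6.7 kcal/mol: this step lies at the lower edge of that span. The class's median added to the barrier at B3LYP-D3(BJ)/def2-SVP estimates the barrier at ωB97M-V/def2-TZVP for a next step computed alike, 1.5 kcal/mol being the allowance: the sum lay that near in eight of ten or more of the steps counted. This step's own barriers, 4.9 kcal/mol at B3LYP-D3(BJ)/def2-SVP and 8.9 kcal/mol at ωB97M-V/def2-TZVP, differ by 4.0 kcal/mol; with the median added the sum reads 10.1 kcal/mol and misses by 1.2 kcal/mol: within the allowance. The 392 steps counted include this step.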